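How high is the barrier for this step, and how should I read it?

Let us start with the drawing: `F[C:1][F:9].CC[C:8]#[C:4]Cl>>CC[C:8]1=[C:4](Cl)[C@@:1]1(F)[F:9]`. Two fluorine atoms sit on C1, one of them labelled F9, and C1 carries nothing else. Across the triple bond, C4 bears a chlorine atom and C8 bears an ethyl group. As drawn, from left to right, this step is an addition of a singlet carbene to an alkyne (a cyclopropene forms). The two reactants are the carbene `F[C:1][F:9]`, with C1 as its carbene carbon, and the alkyne `CC[C:8]#[C:4]Cl`, a chain of four carbons with chlorine at one end. C1 binds to both alkyne carbons: C1-C8 forms and C1-C4 forms, two new bonds. C8-C4 is a triple bond in the alkyne and a double bond in the product `CC[C:8]1=[C:4](Cl)[C:1]1(F)[F:9]`. That product holds a new three-membered ring of C1, C4 and C8, in which C1 bears its two fluorines, C4 its chlorine and C8 its ethyl group.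

The two barriers told here count from the separated molecules; in this class two molecules meet at the saddle point; all at B3LYP-D3(BJ)/def2-SVP, geometries and harmonic frequencies too, as ideal gases at 298.15 K and 1 atm each. A Gibbs free energy of activation adds to the electronic barrier the changes in zero-point energy, thermal enthalpy and, times minus the temperature, entropy. A correction of +11.3 kcal/mol leads from this step's barrier of 2.6 kcal/mol in electronic energy to 13.9 kcal/mol in free energy. By itself the entropy term is +11.1 kcal/mol: two molecules that moved freely are one unit at the saddle point, and that motion is now vibration. Counted over 94 of the class's steps, the correction has a median of +11.8 kcal/mol; the middle four fifths reach from +10.5 kcal/mol to +12.6 kcal/mol; the step told here lies inside that range. On a further step of the class add 11.8 kcal/mol to the electronic barrier and keep a margin of 1.3 kcal/mol: that held in at least four of five counted steps. On this step the rule predicts 14.4 kcal/mol, the calculation finds 13.9 kcal/mol, 0.5 kcal/mol away, inside the margin.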